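`CO[c:6]1o[cH:2][cH:7][cH:9]1.C/[N:5]=[CH:1]/C1OCCO1`

Two bonds have to form, C2-C1 and C6-N5, and I write the step down as drawn: `CO[c:6]1o[cH:2][cH:7][cH:9]1.C/[N:5]=[CH:1]/C1OCCO1>>CO[C@:6]12O[C@H:2]([CH:7]=[CH:9]1)[C@H:1](C1OCCO1)[N:5]2C`. As drawn, from left to right, this step is a hetero-Diels-Alder reaction of a diene with a heterodienophile. Now I read the atoms. C6 carries the methoxy group and the ring oxygen. C2 carries a hydrogen and that same ring oxygen. So the two new bonds land on the two carbons next to the oxygen. On the other partner, C1 carries a hydrogen and a ring with two oxygens, and N5 carries a methyl group. C1-N5 drops to a single bond. C2-C7 drops to a single bond. C9-C6 drops to a single bond as well. C7-C9 rises to a double bond. In the product the old ring oxygen bridges C2 and C6.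

I commit to one starting place, the saddle point. There the reacting atoms form a ring of six atoms, and the shape is endo. The saddle point and the minima on both sides were optimised at B3LYP-D3(BJ)/def2-SVP. Every other level I use here is a single point on those structures. Two questions stand open. How high is the barrier at the geometry's own level? How far does that number differ at the other levels?

Unless the sentence names something else, read every energy as electronic energy at B3LYP-D3(BJ)/def2-SVP in the gas phase and every barrier as measured from the separated molecules. The calculation gives a barrier of 18.0 kcal/mol at B3LYP-D3(BJ)/def2-SVP in the gas phase, in electronic energy, above the separated molecules. For the whole step I note a reaction energy of -7.7 kcal/mol at B3LYP-D3(BJ)/def2-SVP in the gas phase, in electronic energy, between the separate, relaxed molecules of the two sides.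

Next I take another level. Its basis set is the one of the geometry's level, and its functional is another. This single point yields a barrier of 19.8 kcal/mol at ωB97X-D/def2-SVP//B3LYP-D3(BJ)/def2-SVP in the gas phase, in electronic energy, above the separated molecules. The whole step comes to a reaction energy of -13.4 kcal/mol at ωB97X-D/def2-SVP//B3LYP-D3(BJ)/def2-SVP in the gas phase, in electronic energy, between the separate, relaxed molecules of the two sides. I write down the shift: going from B3LYP-D3(BJ)/def2-SVP to ωB97X-D/def2-SVP//B3LYP-D3(BJ)/def2-SVP, in electronic energy in the gas phase, raises the barrier, counted from the separated molecules, by 1.8 kcal/mol.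

Now a level with another functional and another basis set. Computed this way, the step has a barrier of 20.4 kcal/mol at PBE0-D3(BJ)/def2-TZVP//B3LYP-D3(BJ)/def2-SVP in the gas phase, in electronic energy, above the separated molecules. Beside it I put a reaction energy of -9.8 kcal/mol at PBE0-D3(BJ)/def2-TZVP//B3LYP-D3(BJ)/def2-SVP in the gas phase, in electronic energy, between the separate, relaxed molecules of the two sides. On to the shift: going from B3LYP-D3(BJ)/def2-SVP to PBE0-D3(BJ)/def2-TZVP//B3LYP-D3(BJ)/def2-SVP, in electronic energy in the gas phase, raises the barrier, counted from the separated molecules, by 2.4 kcal/mol.

One level remains, again with its own functional and basis set. From this single point I take a barrier of 18.5 kcal/mol at M06-2X/6-31G(d)//B3LYP-D3(BJ)/def2-SVP in the gas phase, in electronic energy, above the separated molecules. The step as a whole shows a reaction energy of -13.0 kcal/mol at M06-2X/6-31G(d)//B3LYP-D3(BJ)/def2-SVP in the gas phase, in electronic energy, between the separate, relaxed molecules of the two sides. I close the list with its shift: going from B3LYP-D3(BJ)/def2-SVP to M06-2X/6-31G(d)//B3LYP-D3(BJ)/def2-SVP, in electronic energy in the gas phase, moves the barrier, counted from the separated molecules, by 0.5 kcal/mol: the two values count as about the same.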